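`FC(F)(F)[C:9]#[N+:5][O-:6].CC/[CH:8]=[CH:2]/C=O`

Let us put the bonds on the board. C9-C8 forms and O6-C2 forms. C9-N5 drops to a double bond, and C8-C2 drops to a single bond. That is the whole change as drawn.

Now the molecules. One partner is `FC(F)(F)[C:9]#[N+:5][O-:6]`: a trifluoromethyl group on C9, then N5 with a formal positive charge, then O6 with a formal negative charge. The other partner is `CC/[CH:8]=[CH:2]/C=O`: an ethyl group on C8 and an aldehyde group on C2. The carbon end of the three-atom unit meets the carbon that bears the ethyl group, and the oxygen end meets the carbon next to the aldehyde. What we obtain is `CC[C@H:8]1[C:9](C(F)(F)F)=[N:5][O:6][C@@H:2]1C=O`, where the ethyl and aldehyde groups stand on neighbouring ring carbons.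

At the saddle point the reacting atoms C9, N5, O6, C2 and C8 form a ring of five atoms, and the aldehyde's carbonyl group is s-cis to the reacting C8-C2 double bond. We found that saddle point, and the minima on both sides of it, at B3LYP-D3(BJ)/def2-SVP in the gas phase. Every other level we write down is a single point on those same geometries.

So we have two questions for the board. What does going to each of the other levels do to the barrier? And how high is the barrier at each of them?

Here we need a convention for our energies: unless something else is named, an energy here is an electronic energy at B3LYP-D3(BJ)/def2-SVP in the gas phase, and a barrier is counted from the separated molecules.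

We take the shifts before the barriers, and we begin with the level that keeps the name of the geometry's own method and carries another basis set. Here, in electronic energy in the gas phase, the change from B3LYP-D3(BJ)/def2-SVP to B3LYP-D3(BJ)/6-31G(d)//B3LYP-D3(BJ)/def2-SVP lowers the barrier, counted from the separated molecules, by 1.8 kcal/mol. Then we turn to the level with the other name, where in electronic energy in the gas phase, the change from B3LYP-D3(BJ)/def2-SVP to PBE0-D3(BJ)/def2-TZVP//B3LYP-D3(BJ)/def2-SVP raises the barrier, counted from the separated molecules, by 4.1 kcal/mol.

Now we can write the barriers themselves beside each other: on the geometries optimised at B3LYP-D3(BJ)/def2-SVP, the saddle point's and those of the minima on both sides, the barrier in electronic energy above the separated molecules in the gas phase comes to 6.0 kcal/mol at B3LYP-D3(BJ)/def2-SVP, 4.2 kcal/mol at B3LYP-D3(BJ)/6-31G(d) and 10.1 kcal/mol at PBE0-D3(BJ)/def2-TZVP.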